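A: Read the groups around the reacting atoms in `c1(c(c2c(OC)c([c:3]([cH:9][c:8]2ccc1)[O:7][C:6](C)([CH:5]=[CH2:10])C)OC)=O)OC>>C1(OC)=C(c2c(=O)c(ccc[c:8]2[C@@H:9]([C:3]1=[O:7])[CH2:10][CH:5]=[C:6](C)C)OC)OC`. C6 carries two methyl groups and a vinyl group, and it is bonded to O7. O7 sits on the ring carbon C3. The next ring carbon, C9, bears only a hydrogen, and C10 is a methylene end. The six-membered ring also holds two methoxy groups, and it is fused to a seven-membered ring with a carbonyl group and a further methoxy group.

B: Which bonds change as drawn?

A: C10-C9 forms and C6-O7 breaks. In the product, O7-C3 and C5-C6 are double bonds, C10-C5 is a single bond, and C9 bears a hydrogen and the new chain. The step is a Claisen rearrangement of an allyl aryl ether.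

B: What height would one expect from the structures?

A: The forecaster reasoned that the tertiary centre at C6 would weaken the breaking bond. It also expected the more substituted new alkene to help. The forecaster thought the fused seven-membered ring would give C3-C9 more double-bond character, so that the six-membered ring should give up less stabilisation. It expected a barrier below that of a plain allyl phenyl ether.

B: And the shape of the transition state?

A: The forecaster reasoned that the tertiary centre would make it dissociative, with C6-O7 strongly stretched. It expected C10-C9 to be the longer of the two, since bond breaking should outrun bond making.

B: What do the two bonds look like in the calculation?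

A: The two drawn molecules show C6-O7 at 1.46 Å at the reactant end and C10-C9 at 1.57 Å at the product end. The saddle point shows C10-C9 of length 2.18 Å and C6-O7 at 2.11 Å in the transition structure. The guess of 2.45 Å for C10-C9 is 0.27 Å longer than the calculated value. For the carbon-oxygen bond, the guess of 2.30 Å for C6-O7 is 0.19 Å longer than the calculated value.

B: How do the bonds compare in electronic terms?

A: GFN2-xTB gave the Wiberg bond orders. The saddle point has a bond order of 0.33 for C10-C9 at the saddle and a bond order of 0.27 for C6-O7. Around C3 and C9 there are a bond order of 1.45 for O7-C3, a bond order of 1.21 for C3-C9 and a bond order of 1.22 for C9-C8. The allyl unit carries a bond order of 1.39 for C5-C6 and a bond order of 1.50 for C10-C5.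

B: How high is the climb?

A: The measure is gas-phase electronic energy, from the minimum on the reactant side, unless noted. Both energies and geometries come from the neural network potential OrbMol v2. The computation shows a barrier of 30.9 kcal/mol. The blind forecast of 29.0 kcal/mol for the barrier lies 1.9 kcal/mol under the calculated value. The barrier is that of a single initial conformer.

B: And where does the step stop?

A: The two minima are separated by a reaction energy that comes to 4.1 kcal/mol between the path's two minima. The potential mimics ωB97M-V with def2-TZVPD. To agree with DFT on like steps, the energy of the saddle point was lowered by three tenths of a kcal/mol.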